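What sits on the reacting atoms? In the dipole `N#C[C:4]#[N+:8][O-:7]`, C4 carries a cyano group and is joined to N8, which bears the formal positive charge; O7, at the other end, bears the negative one. In the quinone `O=C1C=C(Br)C(=O)[CH:9]=[CH:1]1`, C1 and C9 are the two hydrogen-bearing carbons of a ring double bond, each next to a carbonyl group. The bromine stands on the other double bond of that six-membered ring.

Which bonds must change? C4-C1 forms and O7-C9 forms. The drawn triple bond of the dipole becomes a double bond and the drawn double bond of the quinone becomes a single one. The product `N#C[C:4]1=[N:8][O:7][C@H:9]2C(=O)C(Br)=CC(=O)[C@@H:1]12` holds a new five-membered ring fused to the six-membered one.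

How high would one place the barrier from the structures alone? The forecaster reasoned that the cyano group pulls electron density out of the dipole. It reasoned that the two carbonyl groups and the bromine make the quinone want electrons as well. Both partners would then compete for the same role, and the forecaster thought that this mismatch should push the barrier up. Against that, the forecaster judged the dipole to be reactive by nature and expected it to cost little to bend.

What would the reaction energy be? The forecaster argued that two sigma bonds replace two pi bonds, so the step should release energy. It expected the lost conjugation of the quinone and the cis fusion of the two rings to take some of that back.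

An energy needs a convention: energies are given in electronic energy at ωB97M-V/def2-TZVP//B3LYP-D3(BJ)/def2-SVP in the gas phase, unless something else is named, and a barrier is counted from the separated molecules. For the height of the saddle point, the blind forecast of 13.0 kcal/mol for the barrier in electronic energy above the separated molecules at ωB97M-V/def2-TZVP//B3LYP-D3(BJ)/def2-SVP in the gas phase came out 0.2 kcal/mol too high, which counts as a hit. On the energy between the two sides, the blind forecast of -38.0 kcal/mol for the reaction energy in electronic energy between the separate, relaxed molecules of the two sides at ωB97M-V/def2-TZVP//B3LYP-D3(BJ)/def2-SVP in the gas phase came out 2.8 kcal/mol too high.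

What do other levels make of the same geometries? Side by side, on the geometries optimised at B3LYP-D3(BJ)/def2-SVP, the saddle point's and those of the minima on both sides, the barrier in electronic energy above the separated molecules in the gas phase comes to 9.4 kcal/mol at B3LYP-D3(BJ)/def2-SVP, 7.6 kcal/mol at B3LYP-D3(BJ)/6-31G(d), 11.8 kcal/mol at B3LYP-D3(BJ)/def2-TZVP, 12.9 kcal/mol at ωB97X-D/def2-SVP and 12.8 kcal/mol at ωB97M-V/def2-TZVP.

How does each stand against the geometry's own level? With the second small basis, in electronic energy in the gas phase, the change from B3LYP-D3(BJ)/def2-SVP to B3LYP-D3(BJ)/6-31G(d)//B3LYP-D3(BJ)/def2-SVP lowers the barrier, counted from the separated molecules, by 1.8 kcal/mol. With the triple-zeta basis, in electronic energy in the gas phase, the change from B3LYP-D3(BJ)/def2-SVP to B3LYP-D3(BJ)/def2-TZVP//B3LYP-D3(BJ)/def2-SVP raises the barrier, counted from the separated molecules, by 2.4 kcal/mol. With the other functional, in electronic energy in the gas phase, the change from B3LYP-D3(BJ)/def2-SVP to ωB97X-D/def2-SVP//B3LYP-D3(BJ)/def2-SVP raises the barrier, counted from the separated molecules, by 3.5 kcal/mol.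

What does a surrounding medium do? For acetonitrile, going from the gas phase to a conductor-like polarizable continuum model of acetonitrile at B3LYP-D3(BJ)/def2-SVP, in electronic energy, moves the barrier, counted from the separated molecules, by 0.0 kcal/mol, which counts as about the same, and going from the gas phase to the SMD (solvation model based on density) continuum model of acetonitrile at B3LYP-D3(BJ)/def2-SVP, in electronic energy, moves the barrier, counted from the separated molecules, by 0.2 kcal/mol, which counts as about the same. For toluene, going from the gas phase to a conductor-like polarizable continuum model of toluene at B3LYP-D3(BJ)/def2-SVP, in electronic energy, moves the barrier, counted from the separated molecules, by 0.1 kcal/mol, which counts as about the same. In the remaining model, going from the gas phase to the SMD (solvation model based on density) continuum model of toluene at B3LYP-D3(BJ)/def2-SVP, in electronic energy, raises the barrier, counted from the separated molecules, by 1.5 kcal/mol.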